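A: Read the left side of `COC(=O)C[CH2:1][C:9](=[O:7])[N-:5][Br:2]>>COC(=O)C[CH2:1][N:5]=[C:9]=[O:7].[Br-:2]` first. N5 carries the negative charge and Br2, C9 carries O7 and C1, and the chain from C1 runs through one more methylene group to a methyl ester group.

B: So what kind of step is it?

A: As drawn, from left to right, this step is a Hofmann rearrangement of an N-haloamide anion to an isocyanate and a halide ion.

B: Which bonds have to change?

A: C1-N5 forms, C1-C9 breaks and N5-Br2 breaks, and C9-N5 rises to a double bond.

B: What would one expect for the climb, from the structures alone?

A: The forecaster pictured C1 moving from C9 to N5 in one concerted motion with the bromide leaving. It reasoned that a primary alkyl carbon would migrate less readily than a branched or aryl group. The remote ester group should worsen this slightly. Bromide should be a good leaving group, and the surrounding continuum should stabilise its developing charge.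

B: And the energy of the whole step?

A: The forecaster expected the step to release energy. The isocyanate should be very stable with two strong cumulated double bonds, and the weak nitrogen-bromine bond would be gone. Bromide should be well solvated, and the charge of the reactant would sit on a less favourable nitrogen-oxygen system.

B: Then how high does the calculation place the saddle point?

A: Energies are given in electronic energy at ωB97M-V/def2-TZVP//B3LYP-D3(BJ)/ma-def2-SVP (with p functions on hydrogen) in a conductor-like polarizable continuum model of water, unless something else is named, and a barrier is counted from the reactant at its lowest located minimum; the geometries were optimised in that medium too. The calculation arrives at a barrier of 20.7 kcal/mol in electronic energy above the reactant at its lowest located minimum at ωB97M-V/def2-TZVP//B3LYP-D3(BJ)/ma-def2-SVP (with p functions on hydrogen) in a conductor-like polarizable continuum model of water. The blind forecast of 22.0 kcal/mol for the barrier in electronic energy above the reactant at its lowest located minimum at ωB97M-V/def2-TZVP//B3LYP-D3(BJ)/ma-def2-SVP (with p functions on hydrogen) in a conductor-like polarizable continuum model of water was 1.3 kcal/mol too high, which counts as a hit.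

B: That is the bare electronic energy. What comes with zero-point energy?

A: The next kind of energy carries a barrier of 18.8 kcal/mol in electronic energy with zero-point energy above the reactant at its lowest located minimum at ωB97M-V/def2-TZVP//B3LYP-D3(BJ)/ma-def2-SVP (with p functions on hydrogen) in a conductor-like polarizable continuum model of water. Enthalpy stands at a barrier of 19.2 kcal/mol in enthalpy above the reactant at its lowest located minimum at ωB97M-V/def2-TZVP//B3LYP-D3(BJ)/ma-def2-SVP (with p functions on hydrogen) in a conductor-like polarizable continuum model of water.

B: And free energy?

A: The harmonic treatment comes out with a barrier of 17.9 kcal/mol in free energy (harmonic, 1 atm) above the reactant at its lowest located minimum at ωB97M-V/def2-TZVP//B3LYP-D3(BJ)/ma-def2-SVP (with p functions on hydrogen) in a conductor-like polarizable continuum model of water.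

B: What happens to the soft vibrations?

A: The treatment of low modes after Grimme gives each vibration an entropy between that of a harmonic oscillator and that of a free rotor, closer to the rotor the softer the vibration, while zero-point energy and enthalpy stay harmonic. It brings a barrier of 18.2 kcal/mol in free energy (low modes after Grimme, 1 atm) above the reactant at its lowest located minimum at ωB97M-V/def2-TZVP//B3LYP-D3(BJ)/ma-def2-SVP (with p functions on hydrogen) in a conductor-like polarizable continuum model of water.

B: Now the standard state.

A: The harmonic treatment then has a barrier of 17.9 kcal/mol in free energy (harmonic, 1 M) above the reactant at its lowest located minimum at ωB97M-V/def2-TZVP//B3LYP-D3(BJ)/ma-def2-SVP (with p functions on hydrogen) in a conductor-like polarizable continuum model of water. The low-mode treatment has a barrier of 18.2 kcal/mol in free energy (low modes after Grimme, 1 M) above the reactant at its lowest located minimum at ωB97M-V/def2-TZVP//B3LYP-D3(BJ)/ma-def2-SVP (with p functions on hydrogen) in a conductor-like polarizable continuum model of water.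

B: What do other functionals say on the same geometries?

A: Keeping the structures of the saddle point and of the minima on both sides as B3LYP-D3(BJ)/ma-def2-SVP (with p functions on hydrogen) gave them, the barrier in electronic energy above the reactant at its lowest located minimum in a conductor-like polarizable continuum model of water is 17.9 kcal/mol at B3LYP-D3(BJ)/ma-def2-SVP (with p functions on hydrogen), 20.4 kcal/mol at M06-2X/def2-TZVP, 19.6 kcal/mol at PBE0-D3(BJ)/def2-TZVP and 20.7 kcal/mol at ωB97M-V/def2-TZVP.

B: Where does the step lead?

A: The path closes with a -40.2 kcal/mol reaction energy in electronic energy between the minima at the two ends of the path at ωB97M-V/def2-TZVP//B3LYP-D3(BJ)/ma-def2-SVP (with p functions on hydrogen) in a conductor-like polarizable continuum model of water. The same path carries a -42.4 kcal/mol reaction energy in electronic energy between the minima at the two ends of the path at B3LYP-D3(BJ)/ma-def2-SVP (with p functions on hydrogen) in a conductor-like polarizable continuum model of water. The two sides show a -36.9 kcal/mol reaction energy in electronic energy between the separate, relaxed molecules of the two sides at ωB97M-V/def2-TZVP//B3LYP-D3(BJ)/ma-def2-SVP (with p functions on hydrogen) in a conductor-like polarizable continuum model of water. The blind forecast of -38.0 kcal/mol for the reaction energy in electronic energy between the separate, relaxed molecules of the two sides at ωB97M-V/def2-TZVP//B3LYP-D3(BJ)/ma-def2-SVP (with p functions on hydrogen) in a conductor-like polarizable continuum model of water was 1.1 kcal/mol too low, which counts as a hit.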